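`C[Si](C)(C)O[C:6]1=[C:2](C)[CH2:8][S@@:3](=O)[O:5][CH2:7]1`

Let us read the ring as drawn. Six atoms make it up: C6, C2, C8, S3, O5 and C7. A trimethylsilyloxy group sits on C6, a methyl group sits on C2, and these two carbons share the ring's double bond. C8 is a methylene joining C2 to S3, and C7 is a methylene joining C6 to O5. S3 also carries an oxygen outside the ring.

We write the step on the board as `C[Si](C)(C)O[C:6]1=[C:2](C)[CH2:8][S@@:3](=O)[O:5][CH2:7]1>>C[Si](C)(C)O[C:6]([C:2](C)=[CH2:8])=[CH2:7].O=[S:3]=[O:5]`. As drawn, from left to right, this step is a retro-hetero-Diels-Alder loss of sulfur dioxide from a sultine to a diene. Two bonds break, C8-S3 and C7-O5. C8-C2 rises to a double bond, and C6-C7 rises to a double bond. O5-S3 rises to a double bond as well, and C2-C6 drops to a single bond.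

How high should the climb be from these structures? The forecaster reasoned that rings of this kind should break readily. It expected a barrier beneath that of an all-carbon ring of the same shape. The forecaster expected the silyloxy group and the methyl group to help the ring open. The forecaster reasoned that two sigma bonds would give way to pi bonds, so it expected an uphill reaction energy.

Now we turn to the calculation. The level is ωB97M-V/def2-TZVP//B3LYP-D3(BJ)/def2-SVP in the gas phase and the energies are given in electronic energy, unless something else is named; a barrier is counted from the reactant at its lowest located minimum. We find a 24.0 kcal/mol barrier in electronic energy above the reactant at its lowest located minimum at ωB97M-V/def2-TZVP//B3LYP-D3(BJ)/def2-SVP in the gas phase. The blind forecast of 22.0 kcal/mol for the barrier in electronic energy above the reactant at its lowest located minimum at ωB97M-V/def2-TZVP//B3LYP-D3(BJ)/def2-SVP in the gas phase was 2.0 kcal/mol too low, which counts as a hit.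

Let us walk through the kinds of energy at this saddle point. Adding the vibrational zero point gives a 22.5 kcal/mol barrier in electronic energy with zero-point energy above the reactant at its lowest located minimum at ωB97M-V/def2-TZVP//B3LYP-D3(BJ)/def2-SVP in the gas phase. Enthalpy brings a 22.4 kcal/mol barrier in enthalpy above the reactant at its lowest located minimum at ωB97M-V/def2-TZVP//B3LYP-D3(BJ)/def2-SVP in the gas phase. Next on the board comes a 23.2 kcal/mol barrier in free energy (harmonic, 1 atm) above the reactant at its lowest located minimum at ωB97M-V/def2-TZVP//B3LYP-D3(BJ)/def2-SVP in the gas phase. The standard state of a free energy for dissolved species is the reference concentration at which that free energy is quoted. Treating the soft vibrations differently and changing to that reference, we write a 22.8 kcal/mol barrier in free energy (low modes after Grimme, 1 M) above the reactant at its lowest located minimum at ωB97M-V/def2-TZVP//B3LYP-D3(BJ)/def2-SVP in the gas phase.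

What about the method itself, with the structures kept? On the geometries optimised at B3LYP-D3(BJ)/def2-SVP, the saddle point's and those of the minima on both sides, the barrier in electronic energy above the reactant at its lowest located minimum in the gas phase comes to 18.0 kcal/mol at B3LYP-D3(BJ)/def2-SVP, 14.6 kcal/mol at B3LYP-D3(BJ)/def2-TZVP, 25.9 kcal/mol at M06-2X/6-311+G(d,p), 23.9 kcal/mol at ωB97X-D/6-311+G(d,p) and 24.0 kcal/mol at ωB97M-V/def2-TZVP.

A continuum solvent comes last. Going from the gas phase to the SMD (solvation model based on density) continuum model of acetonitrile at B3LYP-D3(BJ)/def2-SVP, in electronic energy, moves the barrier, counted from the reactant at its lowest located minimum, by 0.2 kcal/mol, which counts as about the same.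

Where does the step lead? The path ends at a reaction energy in electronic energy between the minima at the two ends of the path at ωB97M-V/def2-TZVP//B3LYP-D3(BJ)/def2-SVP in the gas phase that comes to 5.2 kcal/mol. The two sides come to a reaction energy in electronic energy between the separate, relaxed molecules of the two sides at ωB97M-V/def2-TZVP//B3LYP-D3(BJ)/def2-SVP in the gas phase that comes to 10.0 kcal/mol. The blind forecast of 10.0 kcal/mol for the reaction energy in electronic energy between the separate, relaxed molecules of the two sides at ωB97M-V/def2-TZVP//B3LYP-D3(BJ)/def2-SVP in the gas phase was exactly right, which counts as a hit.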